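The heavy atoms of the bonds to be made and broken all carry their labels in this scheme: `[BH3-:8][NH3+:4].COCC[CH:5]=[O:9]>>[BH2:8][NH2:4].COCC[CH2:5][OH:9]`. The step drawn here, read from left to right, is a transfer of two hydrogens from an amine borane to a carbonyl group. Two bonds have to be made, H4-O9 and H8-C5, and two have to be broken, H4-N4 and B8-H8.

The left side has two molecules. One is ammonia borane, `[BH3-:8][NH3+:4]`: boron B8 is joined to nitrogen N4 by a single bond, and each of the two atoms bears three hydrogens. As drawn, B8 carries a formal minus charge and N4 a formal plus charge. Two of the six hydrogens take part in the step, H8 on B8 and H4 on N4. The other four stay in place, two on boron and two on nitrogen.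

The second molecule is an open-chain aldehyde, `COCC[CH:5]=[O:9]`. Reading along the chain, there is a methoxy group, then two methylene carbons, then the carbonyl carbon C5, which bears one hydrogen and is double-bonded to O9. Neither molecule has a ring. The methoxy group and the two methylene carbons stand outside the list of bonds that change.

Hydrogen H8 passes from boron to carbon, and hydrogen H4 passes from nitrogen to oxygen. C5-O9 drops to a single bond. The alcohol `COCC[CH2:5][OH:9]` is new on the right: C5 now bears two hydrogens, and O9 bears the former H4 as a hydroxyl group. In `[BH2:8][NH2:4]`, B8 and N4 each bear two hydrogens and no formal charge, and B8-N4 is drawn as a single bond, as on the left.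

Electronic energies in the gas phase, barriers from the complex of the two partners; both levels on geometries from B3LYP-D3(BJ)/def2-SVP. From the separated molecules this step's barrier at B3LYP-D3(BJ)/def2-SVP reads -1.1 kcal/mol: the minus sign means that the saddle point lies below them; they first bind to a complex 12.8 kcal/mol below them, and from that complex the barriers here are counted. Keep basis-set superposition in mind: with a double-zeta basis, partners that sit close use each other's basis functions, so the complex and the saddle point both come out a few kcal/mol too low relative to the separated molecules. At B3LYP-D3(BJ)/def2-SVP this step's barrier is 11.7 kcal/mol, at B3LYP-D3(BJ)/def2-TZVP 12.5 kcal/mol: a move by +0.8 kcal/mol. Of its class 155 steps are computed alike: for them that move has a median of +1.4 kcal/mol, and eight of ten lie between +0.7 kcal/mol and +1.9 kcal/mol: this step lies inside that span. For a next step of this class computed alike: add the class's median to the barrier at B3LYP-D3(BJ)/def2-SVP and allow for 0.7 kcal/mol: in eight of ten or more of these steps the sum lay that near the barrier at B3LYP-D3(BJ)/def2-TZVP. This step's own sum, 13.1 kcal/mol, misses its barrier at B3LYP-D3(BJ)/def2-TZVP by 0.6 kcal/mol: within the allowance; with nothing added the two barriers lie 0.8 kcal/mol apart; this step is itself among the 155 steps counted.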